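Bonds to track in `C/[CH:10]=[CH:1]/CO.Fc1cc(F)cc([C:3](=[O:2])[O:6][OH:8])c1>>C[C@@H:10]1[C@@H:1](CO)[O:8]1.Fc1cc(F)cc([C:3]([OH:2])=[O:6])c1`: C10-O8, C1-O8 and H8-O2 form, O8-H8 and O8-O6 break. As drawn, from left to right, this step is an epoxidation of an alkene by a peracid (the Prilezhaev reaction). Reading the drawing: O8 starts on the peracid, bonded to O6 and H8, and ends bonded to C10 and C1. C10-C1 drops to a single bond. H8 ends on O2, C3-O2 drops to a single bond, and O6-C3 rises to a double bond. The product `C[C@H]1O[C@@H]1CO` holds a three-membered ring, and the other product is the acid `O=C(O)c1cc(F)cc(F)c1`, with both fluorines still on its benzene ring.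

What I want pinned down for later: how high is the saddle point between these two ends? How many different numbers can that one saddle point carry? Which way does each change in the kind of energy move it?

Convention for these notes: unless something else is named, an energy here is an electronic energy at ωB97M-V/def2-TZVP on geometries from B3LYP-D3(BJ)/def2-SVP in the gas phase, and a barrier is counted from the separated molecules. The step costs a 16.8 kcal/mol barrier above the separated molecules, in electronic energy at ωB97M-V/def2-TZVP//B3LYP-D3(BJ)/def2-SVP in the gas phase.

Now walk through the kinds of energy, one at a time. Zero-point energy is the opening stop, with a 16.8 kcal/mol barrier above the separated molecules, in electronic energy with zero-point energy at ωB97M-V/def2-TZVP//B3LYP-D3(BJ)/def2-SVP in the gas phase. As a shift, at B3LYP-D3(BJ)/def2-SVP in the gas phase, electronic energy with zero-point energy in place of electronic energy moves the barrier, counted from the separated molecules, by 0.0 kcal/mol, which counts as about the same. Enthalpy comes next, with a 16.8 kcal/mol barrier above the separated molecules, in enthalpy at ωB97M-V/def2-TZVP//B3LYP-D3(BJ)/def2-SVP in the gas phase. Again as a shift, at B3LYP-D3(BJ)/def2-SVP in the gas phase, enthalpy in place of electronic energy moves the barrier, counted from the separated molecules, by 0.0 kcal/mol, which counts as about the same.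

Free energy is the next stop, and the saddle point stands at a 28.2 kcal/mol barrier above the separated molecules, in free energy (harmonic, 1 atm) at ωB97M-V/def2-TZVP//B3LYP-D3(BJ)/def2-SVP in the gas phase. Written as a shift, at B3LYP-D3(BJ)/def2-SVP in the gas phase, free energy (harmonic, 1 atm) in place of electronic energy raises the barrier, counted from the separated molecules, by 11.4 kcal/mol.

Then the soft vibrations. The treatment of low modes after Grimme places each vibration's entropy between that of a harmonic oscillator and that of a free rotor, the softer the vibration the closer to the rotor, while zero-point energy and enthalpy stay harmonic. With that treatment the saddle point stands at a 29.9 kcal/mol barrier above the separated molecules, in free energy (low modes after Grimme, 1 atm) at ωB97M-V/def2-TZVP//B3LYP-D3(BJ)/def2-SVP in the gas phase.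

The standard state is the last thing to switch. Harmonic modes give a 26.3 kcal/mol barrier above the separated molecules, in free energy (harmonic, 1 M) at ωB97M-V/def2-TZVP//B3LYP-D3(BJ)/def2-SVP in the gas phase. Low modes after Grimme give a 28.0 kcal/mol barrier above the separated molecules, in free energy (low modes after Grimme, 1 M) at ωB97M-V/def2-TZVP//B3LYP-D3(BJ)/def2-SVP in the gas phase.

Where does the step lead? The path ends with a -63.1 kcal/mol reaction energy between the minima at the two ends of the path, in electronic energy at ωB97M-V/def2-TZVP//B3LYP-D3(BJ)/def2-SVP in the gas phase. The geometry calculation gives a -63.9 kcal/mol reaction energy between the minima at the two ends of the path, in electronic energy at B3LYP-D3(BJ)/def2-SVP in the gas phase.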